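`C[C:1](=O)[C:5](O)(O)[NH2:2]`

What does a change of calculation do to the barrier of this step, and what allowance belongs on a next step of its kind?

Start with the groups on the reacting atoms. C1 is a ketone carbon: it bears a methyl group and a doubly bound oxygen, and its third neighbour is C5. C5 carries two hydroxyl groups and an amino group whose nitrogen is N2, and it has no hydrogen of its own. N2 carries two hydrogens, and one of them is H2. The reaction as drawn is `C[C:1](=O)[C:5](O)(O)[NH2:2]>>O[C:5](O)=[NH:2].C[CH:1]=O`. Steps of two public data sets, computed anew, with the same pattern of forming, breaking and order-changing bonds between the same elements make up its class.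

The reactant `C[C:1](=O)[C:5]([NH2:2])(O)O` is one neutral molecule with a chain of three carbons: the methyl carbon, C1 and C5. All four neighbours of C5 are joined to it by single bonds: C1, N2 and the two hydroxyl oxygens. C1 and N2 are both bound to C5, so the atoms that react are C1, C5, N2 and H2.

Four bonds change in this step. C5-C1 breaks, and that cuts the molecule into two fragments. N2-H2 breaks as well, and H2 goes to C1, where C1-H2 forms. C5-N2 rises to a double bond. At the saddle point the reacting atoms make up a ring of four atoms. The bonds to the methyl group, the carbonyl oxygen and the two hydroxyl groups stay as drawn.

Two neutral molecules come out. One is the aldehyde `C[CH:1]=O`, whose carbon C1 now bears the former H2 where C5 stood. The other is `[NH:2]=[C:5](O)O`, in which C5 has three neighbours and a new double bond to N2, and N2 bears one hydrogen.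

Electronic energies in the gas phase, barriers from the minimum at the reactant end of the path; both levels on geometries from B3LYP-D3(BJ)/def2-SVP. From B3LYP/def2-SVP to B3LYP-D3(BJ)/def2-SVP this step's barrier goes from 89.4 kcal/mol to 89.2 kcal/mol: by -0.2 kcal/mol. The 175 steps of its class computed alike show 0.0 kcal/mol in the median for that change, eight of ten between -0.5 kcal/mol and +0.6 kcal/mol: this step lies inside that span. Between B3LYP/def2-SVP and B3LYP-D3(BJ)/def2-SVP the class's median move is small, 0.0 kcal/mol: on a next step of this class computed alike it is the allowance that counts: 0.6 kcal/mol around the barrier at B3LYP/def2-SVP with the median added, as in eight of ten or more of these steps. For this step the sum is 89.4 kcal/mol and the barrier at B3LYP-D3(BJ)/def2-SVP 89.2 kcal/mol: 0.2 kcal/mol apart, within the allowance; without the median added the miss is 0.2 kcal/mol; this step is itself among the 175 steps counted.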